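How far along its path does the saddle point of `CC(C)[C:8](C)=[C:9]=O.C1CC1[CH:1]=[O:3]>>CC(C)[C@@:8]1(C)[C:9](=O)[O:3][C@@H:1]1C1CC1` lie, and where does that place stand among steps of the same class?

Two bonds have to be made, C8-C1 and C9-O3, and none has to be broken outright: C8-C9 drops to a single bond, and C1-O3 drops to a single bond.

As drawn, from left to right, this step is a [2+2] cycloaddition of a ketene with a carbonyl compound to a beta-lactone.

The ketene is `CC(C)[C:8](C)=[C:9]=O`. Its two reacting atoms are neighbours: C9 is the central carbon, double-bonded both to C8 and to its own oxygen, and C8 is the substituted end of that chain of double bonds. C8 carries a methyl group and an isopropyl group and has no hydrogen. C9 carries no carbon group at all.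

The carbonyl compound is the aldehyde `C1CC1[CH:1]=[O:3]`. C1 is its carbonyl carbon, with one hydrogen and a cyclopropyl group on it, and O3 is its carbonyl oxygen, bonded to C1 alone. The cyclopropyl group is a ring of three carbons, and one of these ring carbons is the atom next to the reacting carbon.

Each molecule thus offers two neighbouring atoms to the other. C8-C1 is the new carbon-carbon bond, and it joins the substituted ketene carbon to the aldehyde carbon. C9-O3 is the new carbon-oxygen bond, and it joins the central ketene carbon to the aldehyde oxygen.

The product is `CC(C)[C@@:8]1(C)[C:9](=O)[O:3][C@@H:1]1C1CC1`. It has a four-membered ring. The ring runs from C8 to C9, from C9 to O3, from O3 to C1 and from C1 to C8. In the product C8 is a quaternary carbon: its four neighbours are C9, C1, the methyl group and the isopropyl group. C1 has O3, C8, the hydrogen and the cyclopropyl group as neighbours, and both C8 and C1 are drawn with a defined configuration. C9 keeps the oxygen it brought as a carbonyl oxygen outside the ring, beside O3 in the ring. The methyl, isopropyl and cyclopropyl groups have no bond among those that change.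

A bond's progress is the share made of its change in Wiberg bond order from end to end of the path; the energies, electronic, in the gas phase, at B3LYP-D3(BJ)/def2-SVP, count from the complex of the two partners.

This step's barrier is 29.9 kcal/mol and its reaction energy -26.4 kcal/mol.

At the saddle point C8-C1 measures 2.37 Å (bond order 0.27) and C9-O3 measures 1.79 Å (bond order 0.42).

There the two forming bonds have come 34% of their way on the mean; in its class, 342 steps computed alike, the median is 34% and eight of ten lie between 29% and 41%: this step lies inside that span.

Cut in two at their median reaction energy, -30.7 kcal/mol, these steps part so: the more downhill half has its saddle points at a median of 32%, the other half at 36%: 4 points apart, the more downhill half the less far along, but step by step the tie is weak (a correlation of +0.33 between reaction energy and progress; under +0.50): in this class the two halves do not part clearly; this step is of the less downhill half.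

Three classes, computed alike and ordered by their median reaction energies, each with that median and, behind it, the median of how far the bonds have come at its saddle points: an epoxidation of an alkene by a peracid (the Prilezhaev reaction), 120 steps: -52.6 kcal/mol, 28%; this step's class, 342 steps: -30.7 kcal/mol, 34%; a loss of carbon monoxide from a furan-2,3-dione to an alpha-oxoketene, 158 steps: +18.8 kcal/mol, 69%.

On a next step of this step's class allow for 7 points to either side of the class's median: eight of ten or more of its steps lie within that.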